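The bonds at stake can be read from `Brc1ccc(-c2cc[n:9][c:2]([N:7]=[N+:6]=[N-:1])c2)cc1>>Brc1ccc(-c2cc[n:9]3[n:1][n:6][n:7][c:2]3c2)cc1`. One bond has to be made, N9-N1, between the ring nitrogen N9 and the terminal nitrogen N1 of the azide group. None has to be broken outright: the chain N7, N6, N1 stays in one piece. C2-N7, drawn single on the left, and N6-N1, drawn double on the left, both remain, and on the right they are bonds of the new ring.

The product has a new five-membered ring, fused to the six-membered ring that carried the azide group. The bromophenyl group stays as it is drawn.

The step drawn here, read from left to right, is an azide-tetrazole ring closure.

Where do the structures of this step come from? The saddle point and the minima on both sides were optimised at B3LYP-D3(BJ)/def2-SVP in gas phase. The other two levels are single points on those structures.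

Two questions stand open. In which direction, and by how much, does each change of level shift the barrier? And how high is the barrier at each level? The level is B3LYP-D3(BJ)/def2-SVP in the gas phase and the energies are given in electronic energy, unless something else is named; a barrier is counted from the reactant at its lowest located minimum.

Take the change of basis set. Going from B3LYP-D3(BJ)/def2-SVP to B3LYP-D3(BJ)/6-31G(d)//B3LYP-D3(BJ)/def2-SVP, in electronic energy in the gas phase, lowers the barrier, counted from the reactant at its lowest located minimum, by 2.7 kcal/mol.

And the other single point, where the basis set stays and the density functional changes? Going from B3LYP-D3(BJ)/def2-SVP to ωB97X-D/def2-SVP//B3LYP-D3(BJ)/def2-SVP, in electronic energy in the gas phase, raises the barrier, counted from the reactant at its lowest located minimum, by 1.3 kcal/mol.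

With both shifts settled, the barriers themselves can be set down, for the azide closing onto N9. Keeping the structures of the saddle point and of the minima on both sides as B3LYP-D3(BJ)/def2-SVP gave them, the barrier in electronic energy above the reactant at its lowest located minimum in the gas phase is 20.7 kcal/mol at B3LYP-D3(BJ)/def2-SVP, 17.9 kcal/mol at B3LYP-D3(BJ)/6-31G(d) and 22.0 kcal/mol at ωB97X-D/def2-SVP.

One more question remains: how do the two sides of the step compare in energy at each of these levels? For the optimised structures themselves, the calculation gives a reaction energy of 1.5 kcal/mol in electronic energy between the separate, relaxed molecules of the two sides at B3LYP-D3(BJ)/def2-SVP in the gas phase. The first single point gives a reaction energy of -1.8 kcal/mol in electronic energy between the separate, relaxed molecules of the two sides at B3LYP-D3(BJ)/6-31G(d)//B3LYP-D3(BJ)/def2-SVP in the gas phase. The second single point gives a reaction energy of -2.5 kcal/mol in electronic energy between the separate, relaxed molecules of the two sides at ωB97X-D/def2-SVP//B3LYP-D3(BJ)/def2-SVP in the gas phase.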